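Look at the groups around the reacting atoms in `COC(OC)[C:7]#[CH:6].C1CO[BH:9]O1>>COC(OC)[C:7](=[CH2:6])[B:9]1OCCO1`. On the left, C7 bears a carbon with two methoxy groups, C6 stands at the end of the triple bond with its own hydrogen, and B9 holds H9 and two ring oxygens.

The step drawn here, read from left to right, is a hydroboration of an alkyne by a free monomeric borane, boron and hydrogen adding to one side over four centres. Partner A is `[CH:6]#[C:7]C(OC)OC`, which bears C6 and C7, and partner B is `[BH:9]1OCCO1`, which bears H9 and B9.

Which bonds must change? C7-B9 and C6-H9 form, B9-H9 breaks, and C7-C6 drops to a double bond. Does all of this happen in one passage along the path, or is there a stop on the way? The path runs in one stage.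

How long are the three bonds at the crossing point? The optimised structure has C7-B9 at 1.77 Å and C6-H9 at 1.68 Å and B9-H9 at 1.27 Å at the transition state. The product end has C7-B9 at 1.56 Å at the product end of the path and C6-H9 at 1.09 Å, and the reactant end has B9-H9 at 1.20 Å at the reactant end of the path.

Which of the two new bonds has come further? Here the charges are IAO charges and the bond orders are of Wiberg's kind, in the IAO basis. C7-B9 has made 53% of its change in bond order at the transition state, and C6-H9 has made 19% of its change in bond order. At the transition state, C6-H9 is less advanced than C7-B9.

Where does the saddle point lie between the two ends? On average the three forming and breaking bonds stand at 34% of their change in bond order at the transition state. This is an early transition state.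

Which partner gives electrons? Partner A has given up 0.19 e of charge at the transition state, and partner B has taken up 0.19 e of charge at the transition state.

What motion carries the system across? The saddle point has a single imaginary frequency of 657i cm-1, and C6-H9 makes up 79% of the stretching of the three forming and breaking bonds in the imaginary mode.

Now the energies. The setting, unless another is named: electronic energy, B3LYP-D3(BJ)/def2-SVP, the gas phase, with a barrier measured from the complex of the two partners.

What does it cost to bend each partner into shape? The electronic distortion energy of partner B at B3LYP-D3(BJ)/def2-SVP in the gas phase, 25.7 kcal/mol, is larger than that of partner A, 8.7 kcal/mol. Once the two are in place, the calculation finds an electronic interaction energy of -6.0 kcal/mol between the two distorted partners at the transition state at B3LYP-D3(BJ)/def2-SVP in the gas phase.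

How high is the climb? The step has a barrier that comes to 37.0 kcal/mol above the complex of the two partners, in electronic energy at B3LYP-D3(BJ)/def2-SVP in the gas phase.

Where does the step end? The path closes with a -47.7 kcal/mol reaction energy between the minima at the two ends of the path, in electronic energy at B3LYP-D3(BJ)/def2-SVP in the gas phase.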